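`CC(C)/[CH:2]=[S+:7]/[O-:6].Fc1cccc([C:9]#[CH:8])c1>>CC(C)[C@H:2]1[S:7][O:6][C:9](c2cccc(F)c2)=[CH:8]1`

`CC(C)/[CH:2]=[S+:7]/[O-:6].CC(C)(C)[C:9]#[CH:8]>>CC(C)[C@H:2]1[S:7][O:6][C:9](C(C)(C)C)=[CH:8]1`

The pair shown is made of two reactions of a single class: from left to right as drawn, a 1,3-dipolar cycloaddition of a sulfine (a thiocarbonyl oxide) to an alkyne each time.

The single change between the two reactions is the group on C9: 3-fluorophenyl in the 3-fluorophenyl member, tert-butyl in the tert-butyl member. On the left-hand side of each stand two molecules. One is common to both members, a sulfine whose C2 carries an isopropyl group and a hydrogen and is double-bonded to S7, with a formal positive charge on S7 and a formal negative charge on the attached O6. The other is a terminal alkyne with the triple bond C8-C9, a hydrogen on C8 and the varied group on C9. On the right-hand side of each stands one molecule, a five-membered ring that runs C2, S7, O6, C9, C8 and back to C2. It contains one sulfur, one oxygen and three carbon atoms. Two bonds are new in both members: C2-C8 and O6-C9 form and close the ring. C2-S7 drops to a single bond, the triple bond C8-C9 becomes a double bond, and the formal charges on S7 and O6 are gone. C2 is now a stereocentre, drawn in one configuration. The varied group sits directly on C9, an atom whose bonds change, on both sides: on an alkyne carbon at the left, on the ring carbon bonded to O6 at the right. In the tert-butyl member, the quaternary carbon of the group is bonded to C9. In the 3-fluorophenyl member, an aromatic ring carbon is bonded to C9, and the fluorine stands meta to that carbon, four bonds from C9.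

A difference of 1.0 kcal/mol or less is too close to call; above that, the lower reaction energy is the more negative or less positive one; the structures of reactants and products were optimised once, in the gas phase, and both media use them; for both members the reaction energy is taken between the separate, relaxed molecules of the two sides, right-hand side less left-hand side; the four reaction energies are electronic energies, computed at B3LYP-D3(BJ)/def2-SVP. Taken in the gas phase, the reaction energy is -67.3 kcal/mol in the 3-fluorophenyl member's case and -68.4 kcal/mol in the tert-butyl member's: a difference of 1.1 kcal/mol, and the tert-butyl member lies lower. In a conductor-like polarizable continuum model of acetonitrile the reaction energy of the 3-fluorophenyl member is -62.4 kcal/mol and that of the tert-butyl member -63.0 kcal/mol, 0.6 kcal/mol from each other: no lower member is named. Run the tert-butyl member's reaction forwards and the 3-fluorophenyl member's backwards, on paper: the energy of that exchange is the tert-butyl member's reaction energy less the 3-fluorophenyl member's. On going from the gas phase to the conductor-like model of acetonitrile the reaction energy of the 3-fluorophenyl member shifts by +4.9 kcal/mol, the one of the tert-butyl member by +5.4 kcal/mol; the difference was -1.1 kcal/mol and becomes -0.6 kcal/mol: a change of 0.5 kcal/mol. Within the class (566 counted pairs from 461 reactions), a pair's difference changes by a median of 0.5 kcal/mol, against 4.7 kcal/mol for a reaction energy alone, both as sizes; in eight pairs out of ten the change is 1.0 kcal/mol or less; for the 435 pairs that can be ranked in the gas phase, the ranking in the conductor-like model of acetonitrile is the same in 411, reversed in 1 and too close to call in 23; this pair is part of that count. In the case of one more pair from this class, the difference in the gas phase is kept as the estimate in the conductor-like model of acetonitrile, with 1.0 kcal/mol either way covering eight cases out of ten; in 411 of the 435 ranked pairs the lower member stays the same; for a single reaction energy the median shift is 4.7 kcal/mol, two times the difference's 0.5 kcal/mol or more; the 1.0 kcal/mol reflects how the differences scatter, not how accurate the continuum model is. This pair: a change of 0.5 kcal/mol in the difference, within the 1.0 kcal/mol that covers eight pairs in ten; the ranking that can be given in the gas phase, with the tert-butyl member lower, is too close to call in the conductor-like model of acetonitrile.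

How often such an estimate holds was counted on some computed cases of the class; for further cases it may hold less often.

A basis as small as def2-SVP describes oxidised sulfur poorly. On the same geometries the more reliable ωB97M-V/def2-TZVP gives gas-phase reaction energies of -54.3 kcal/mol for the 3-fluorophenyl member and -55.2 kcal/mol for the tert-butyl member.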